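Question: how high is the barrier for opening the ring of `COc1cnc[nH]1` to the open chain `[H]/N=C(/C=[N+]=[CH-])OC`, how long is the breaking bond at the transition state, and where on the path does that transition state lie?

The forecaster could see the two drawn structures, the list of bonds that change, and the level and medium asked for. It could see no energy, no distance and no bond order from the calculation. The labelled reaction is `CO[c:6]1[cH:7][n:2][cH:1][nH:8]1>>[H]/[N:8]=[C:6](\OC)[CH:7]=[N+:2]=[CH-:1]`. The reactant is a ring of five atoms in which C1 sits between N2 and N8, and C6 carries the methoxy group and joins N8 to C7. In the step C1-N8 breaks, and no new bond is made. In the drawn product N2 bears a formal positive charge, C1 a formal negative charge, and N8 keeps its hydrogen as an imine nitrogen on C6.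

The forecaster reasoned that the whole cost of the step would be the loss of the closed ring's special stabilization plus the separation of charge in the open chain. It thought that the carbanion end at C1 would be supported only by the neighbouring cationic nitrogen, so the product should lie at high energy above the ring. The methoxy group was expected to help the developing imine and the positive charge, and the forecaster thought that this would trim the barrier only somewhat. From the height of the product the forecaster concluded that the transition state should look like the opened chain. It therefore expected C1-N8 to be stretched beyond the length of a normal single bond at that point.

Now the calculation, geometry first. For the breaking bond it gives a C1-N8 distance of 1.38 Å at the reactant end of the path and a C1-N8 distance of 2.48 Å at the transition state. A word on terms: by bond order is meant the Wiberg bond order in the IAO basis, by charge the IAO charge, at B3LYP-D3(BJ)/def2-SVP. The saddle point shows C1-N8 with a bond order of 0.21 at the transition state, and C1-N8 has made 88% of its change in bond order. The neighbouring bonds of the chain appear as N2-C1 with a bond order of 2.06, C6-N8 with a bond order of 1.71 and C6-C7 with a bond order of 1.10. On the nitrogen that is set free the calculation finds a charge of -0.25 e on N8 at the reactant end of the path and a charge of -0.50 e on N8 at the transition state. As for the course of the path, the path has a single stage.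

The energies need a convention: unless something else is named, an energy here is an electronic energy at ωB97M-V/def2-TZVP on geometries from B3LYP-D3(BJ)/def2-SVP in the gas phase, and a barrier is counted from the minimum at the reactant end of the path. For the climb the calculation gives a barrier of 62.2 kcal/mol in electronic energy above the minimum at the reactant end of the path at ωB97M-V/def2-TZVP//B3LYP-D3(BJ)/def2-SVP in the gas phase. For the open chain it gives a reaction energy of 58.8 kcal/mol in electronic energy between the minima at the two ends of the path at ωB97M-V/def2-TZVP//B3LYP-D3(BJ)/def2-SVP in the gas phase. With other functionals, on this one geometry the barrier in electronic energy above the minimum at the reactant end of the path in the gas phase comes to 58.0 kcal/mol at B3LYP-D3(BJ)/def2-SVP, 63.3 kcal/mol at M06-2X/def2-TZVP and 62.2 kcal/mol at ωB97M-V/def2-TZVP.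

The verdicts, guess by guess. On the energy: the blind forecast of 68.0 kcal/mol for the barrier in electronic energy above the minimum at the reactant end of the path at ωB97M-V/def2-TZVP//B3LYP-D3(BJ)/def2-SVP in the gas phase came out 5.8 kcal/mol too high. On the breaking bond: the blind forecast of 2.20 Å for C1-N8 at the transition state came out 0.28 Å too short. On the place of the saddle point along the path: the blind forecast that the transition state would be late holds: this is a late transition state.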